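`[CH:3]#[N+:2][NH-:4].FC(F)(F)/[N:1]=[CH:7]/c1ccccc1`

Two bonds have to be made, C3-N1 and N4-C7, and no drawn bond has to be broken outright in `[CH:3]#[N+:2][NH-:4].FC(F)(F)/[N:1]=[CH:7]/c1ccccc1>>FC(F)(F)[N:1]1[CH:3]=[N:2][NH:4][C@@H:7]1c1ccccc1`. N1-C7 drops to a single bond. C3-N2 is drawn as a triple bond on the left and as a double bond on the right.

On the left, C3 is bonded only to N2 and its hydrogen. N2 links C3 to N4 and bears the formal positive charge, while N4, with its hydrogen, bears the formal negative charge. The new bonds therefore form at the two ends of that chain of three atoms. In the other partner, N1 carries the trifluoromethyl group, and C7 carries the phenyl ring and a hydrogen. Both new bonds end on this N1-C7 pair. The left partner brings three ring atoms, C3, N2 and N4, and the right partner brings two, N1 and C7, so the product holds a ring of five atoms. That ring carries no formal charges as drawn, and N4 keeps its hydrogen.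

As drawn, from left to right, this step is a 1,3-dipolar cycloaddition of a nitrile imine to an imine.

Unless something else is named, an energy here is an electronic energy at B3LYP-D3(BJ)/def2-SVP in the gas phase, and a barrier is counted from the complex of the two partners. Bond orders are Wiberg bond orders in the IAO basis. Along the path the bonds change in one stage. For the atom pairs C3 and N1, N4 and C7, at 25% of the stretch of the path in which the bonds change the electronic energy at B3LYP-D3(BJ)/def2-SVP in the gas phase is 8.2 kcal/mol above the complex of the two partners, with C3-N1 at 2.38 Å (bond order 0.13), N4-C7 at 2.37 Å (0.16).

Where does the transition state lie? The transition state comes at 40% of the stretch of the path in which the bonds change.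

How long are C3-N1 and N4-C7 at the transition state? At 40% of the stretch of the path in which the bonds change the electronic energy at B3LYP-D3(BJ)/def2-SVP in the gas phase is 10.0 kcal/mol above the complex of the two partners, with C3-N1 at 2.19 Å (bond order 0.27), N4-C7 at 2.22 Å (0.29).

How far have the bond changes come at this saddle point? Judged by how far the bond changes have come at the transition state, 27% on average (under 40% early, over 60% late), the transition state is early; the per cent of the stretch says where it lies on the way, which is another measure.

How high is the pass between the complex and the ring? The calculation finds a barrier of 10.0 kcal/mol in electronic energy above the complex of the two partners at B3LYP-D3(BJ)/def2-SVP in the gas phase, with a barrier of 11.1 kcal/mol in electronic energy above the complex of the two partners at ωB97M-V/def2-TZVP//B3LYP-D3(BJ)/def2-SVP in the gas phase right beside it.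

What do the pairs C3 and N1, N4 and C7 look like on the far side of the pass? In the computed path, at 99% of the stretch of the path in which the bonds change the electronic energy at B3LYP-D3(BJ)/def2-SVP in the gas phase is 38.8 kcal/mol below the complex of the two partners, with C3-N1 at 1.47 Å (bond order 0.98), N4-C7 at 1.52 Å (0.94). At 99% of that stretch the path is not yet at its end: the energy there lies 6.8 kcal/mol above the minimum at the product end of the path. The calculation arrives at a reaction energy in electronic energy between the minima at the two ends of the path at B3LYP-D3(BJ)/def2-SVP in the gas phase that comes to -45.6 kcal/mol.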